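`C/[N:6]=[N+:8](\C)[N-:2]c1ccccc1.FC(F)(F)[C:7]#[CH:3]`

The bonds to make are N6-C3 and N2-C7, in `C/[N:6]=[N+:8](\C)[N-:2]c1ccccc1.FC(F)(F)[C:7]#[CH:3]>>C[N:6]1[N:8](C)[N:2](c2ccccc2)[C:7](C(F)(F)F)=[CH:3]1`. The step drawn here, read from left to right, is a 1,3-dipolar cycloaddition of an azimine to an alkyne. Note to self, reading the azimine atom by atom: it is an open chain of three nitrogens, N6, N8 and N2. N6 carries a methyl group and is double-bonded to N8. N8 carries the second methyl group and the formal plus charge. N2 carries the phenyl group and the formal minus charge. The ends of the chain are N6 and N2, and each takes a new bond. The alkyne has its carbon-carbon triple bond at C3-C7. C3 is the terminal carbon and carries one hydrogen; C7 carries the trifluoromethyl group. The pairing as drawn puts N6 on the hydrogen-bearing C3 and N2 on the C7 that holds the trifluoromethyl group. In the product, N6-N8 drops to a single bond and C3-C7 drops to a double bond. The product holds every atom of both molecules. Its ring has five atoms: three nitrogens from the azimine and two carbons from the alkyne, with the nitrogens in a row, N6 bonded to N8 and N8 to N2. Each of these three nitrogens has three single bonds and no formal charge. One level serves throughout, B3LYP-D3(BJ)/def2-SVP, and the energies are electronic; the structures are the gas-phase ones throughout, and a solvent model is laid on them in single-point calculations; every barrier is taken from the separated molecules. From the gas phase to a conductor-like polarizable continuum model of acetonitrile this step's barrier goes from 3.5 kcal/mol to 5.8 kcal/mol, a shift of +2.3 kcal/mol with the change of medium. Among the steps counted for the class, 406 in all, this change of medium moves the barrier by +3.6 kcal/mol in the median; +1.4 kcal/mol to +5.9 kcal/mol covers eight of ten steps; this step is one of the counted; it lies within that span. With a further step of the class in view, add 3.6 kcal/mol to the value in the gas phase, and the result estimates that step's barrier in the conductor-like model of acetonitrile, the margin being 2.3 kcal/mol, the farthest that the span runs from its median; the margin is on the shift alone, not on how true the continuum model is; the margin of this class is larger than half of its median shift (2.3 kcal/mol against 3.6 kcal/mol): in eight of ten counted steps the barrier shifts the same way, by +1.4 kcal/mol at one end and +5.9 kcal/mol at the other. Worked through for this step, 3.5 kcal/mol plus 3.6 kcal/mol equals 7.1 kcal/mol, and the calculation in the conductor-like model of acetonitrile has 5.8 kcal/mol, so that 1.3 kcal/mol lies between the two, inside the margin; the barrier in the gas phase, left as it is, lies 2.3 kcal/mol from the value computed in the conductor-like model of acetonitrile.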